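Look first at what sits on the reacting atoms. In the diene `[CH2:5]=[CH:4]/[CH:1]=[CH:8]/Br` a bromine stands on C8, while C5 at the other end is a plain methylene carbon. In the dienophile `O=C1[CH:7]=[CH:6]CO1` both C6 and C7 belong to the lactone ring. C7 is bonded directly to the carbonyl carbon. What has to happen? C5-C6 forms and C8-C7 forms, C5-C4, C1-C8 and C6-C7 drop to single bonds, and C4-C1 rises to a double bond, giving `O=C1OC[C@@H]2CC=C[C@H](Br)[C@H]12`. At the endo transition state the reacting atoms form a ring of six.

How high would you put the climb from the drawings alone? The forecaster reasoned that the carbonyl on C7 makes the dienophile a decent acceptor. It thought that a double bond inside a ring should react more sluggishly than a terminal one, and that closing a fused bicycle would add to the cost. The reaction energy was expected to be strongly negative, since the forecaster reasoned that two pi bonds are traded for two sigma bonds. It thought that the fused ring and the lost conjugation with bromine would trim that gain.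

Now the convention: energies are given in electronic energy at ωB97M-V/def2-TZVP//B3LYP-D3(BJ)/def2-SVP in the gas phase, unless something else is named, and a barrier is counted from the separated molecules. For this saddle point the calculation finds a 21.1 kcal/mol barrier in electronic energy above the separated molecules at ωB97M-V/def2-TZVP//B3LYP-D3(BJ)/def2-SVP in the gas phase. On the height of the climb, the blind forecast of 23.0 kcal/mol for the barrier in electronic energy above the separated molecules at ωB97M-V/def2-TZVP//B3LYP-D3(BJ)/def2-SVP in the gas phase lies 1.9 kcal/mol over the calculated value and counts as a hit. The product side comes out with a reaction energy of -42.0 kcal/mol in electronic energy between the separate, relaxed molecules of the two sides at ωB97M-V/def2-TZVP//B3LYP-D3(BJ)/def2-SVP in the gas phase. The blind forecast of -36.0 kcal/mol for the reaction energy in electronic energy between the separate, relaxed molecules of the two sides at ωB97M-V/def2-TZVP//B3LYP-D3(BJ)/def2-SVP in the gas phase lies 6.0 kcal/mol over the calculated value.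

From where else can you count? The two partners form a complex, and from that zero the same saddle point shows a 23.5 kcal/mol barrier in electronic energy above the complex of the two partners at ωB97M-V/def2-TZVP//B3LYP-D3(BJ)/def2-SVP in the gas phase.

What do other levels make of the same geometries? Set side by side, on the geometries optimised at B3LYP-D3(BJ)/def2-SVP, the saddle point's and those of the minima on both sides, the barrier in electronic energy above the separated molecules in the gas phase comes to 13.9 kcal/mol at B3LYP-D3(BJ)/def2-SVP, 13.9 kcal/mol at B3LYP-D3(BJ)/6-31G(d), 18.4 kcal/mol at B3LYP-D3(BJ)/def2-TZVP, 12.3 kcal/mol at PBE0-D3(BJ)/def2-SVP and 21.1 kcal/mol at ωB97M-V/def2-TZVP. Against the geometry's own level, in electronic energy in the gas phase, the change from B3LYP-D3(BJ)/def2-SVP to B3LYP-D3(BJ)/def2-TZVP//B3LYP-D3(BJ)/def2-SVP raises the barrier, counted from the separated molecules, by 4.5 kcal/mol. With the other functional, in electronic energy in the gas phase, the change from B3LYP-D3(BJ)/def2-SVP to PBE0-D3(BJ)/def2-SVP//B3LYP-D3(BJ)/def2-SVP lowers the barrier, counted from the separated molecules, by 1.6 kcal/mol.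

And a surrounding medium? For acetonitrile, going from the gas phase to the SMD (solvation model based on density) continuum model of acetonitrile at B3LYP-D3(BJ)/def2-SVP, in electronic energy, moves the barrier, counted from the separated molecules, by 0.2 kcal/mol, which counts as about the same. For toluene, going from the gas phase to the SMD (solvation model based on density) continuum model of toluene at B3LYP-D3(BJ)/def2-SVP, in electronic energy, moves the barrier, counted from the separated molecules, by 0.6 kcal/mol, which counts as about the same.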